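How far along its path does the saddle point of this step lie, and where does that stand among steps of its kind?

Begin with the ring of atoms in which the bonds change, and take it from the reaction as drawn: `Cl[C:4]#[N+:1][N-:9]c1ccccc1.C[C:8]#[C:5]CO>>C[c:8]1[c:4](Cl)[n:1][n:9](-c2ccccc2)[c:5]1CO`. At the saddle point the reacting atoms C4, N1, N9, C5 and C8 form a ring of five atoms. As drawn, from left to right, this step is a 1,3-dipolar cycloaddition of a nitrile imine to an alkyne.

Three of those atoms come from one molecule and two from the other. In `Cl[C:4]#[N+:1][N-:9]c1ccccc1` a chain runs from C4 through N1 to N9. C4 is joined to N1 by a triple bond, N1 carries the formal positive charge, and N9 carries the formal negative charge. The two ends of this chain, C4 and N9, are the atoms that take up new bonds, and each bears a substituent: a chlorine atom on C4 and a phenyl ring on N9. N1, in the middle of the chain, bears no group.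

In `C[C:8]#[C:5]CO` the atoms C8 and C5 are joined by a triple bond. C8 bears a methyl group and C5 bears a hydroxymethyl group, so the two ends of this triple bond carry different groups and neither carries a hydrogen atom.

Two bonds form. C4-C8 joins the carbon that bears chlorine to the carbon that bears the methyl group, and N9-C5 joins the nitrogen that bears the phenyl ring to the carbon that bears the hydroxymethyl group. Every atom of both reactants stays in the one product, `C[c:8]1[c:4](Cl)[n:1][n:9](-c2ccccc2)[c:5]1CO`, which is drawn with no formal charges. C4-N1 and C8-C5, drawn triple in the reactants, are ring bonds there, and N1 and N9 remain joined. The ring runs from C8 to C4, N1, N9 and C5, and back to C8. Each group keeps its atom: the methyl group on C8, chlorine on C4, the phenyl ring on N9 and the hydroxymethyl group on C5. Chlorine and the methyl group thus stand on neighbouring ring atoms, and so do the phenyl ring and the hydroxymethyl group.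

Counted from the complex of the two partners, the energies are electronic, at B3LYP-D3(BJ)/def2-SVP in the gas phase; how far a bond has come is measured by the share made of its change in Wiberg bond order from end to end of the path. 7.1 kcal/mol up to the saddle point, -101.5 kcal/mol from end to end of the path. At the saddle point C4-C8 measures 2.29 Å (bond order 0.22) and N9-C5 measures 2.66 Å (bond order 0.13). There the two forming bonds have come 14% of their way on the mean; in its class, 163 steps computed alike, the median is 15% and eight of ten lie between 13% and 16%: this step lies at the lower edge of that span, within a point of its end. Up to a reaction energy of -107.9 kcal/mol, their median, these steps make up the more downhill half, with saddle points at a median of 14%; the other half at 16%: 2 points apart, the more downhill half the less far along, but step by step the tie is weak (a correlation of +0.41 between reaction energy and progress; under +0.50): in this class the two halves do not part clearly; this step is of the less downhill half. Beside two other classes computed alike, from the most downhill on, each with its median reaction energy and the median of how far the bonds have come at its saddle points: this step's class, 163 steps: -107.9 kcal/mol, 15%; a 1,3-dipolar cycloaddition of a nitrile oxide to a carbonyl group, 72 steps: -27.9 kcal/mol, 30%; a cheletropic loss of sulfur dioxide from a 3-sulfolene to a diene, 495 steps: +1.0 kcal/mol, 54%. On a next step of this step's class allow for 2 points to either side of the class's median: eight of ten or more of its steps lie within that. At the more reliable ωB97M-V/def2-TZVP the median reaction energy for the 1,3-dipolar cycloaddition of a nitrile oxide to a carbonyl group would be about -38 kcal/mol in place of -27.9 kcal/mol. At ωB97M-V/def2-TZVP the median reaction energy for the cheletropic loss of sulfur dioxide from a 3-sulfolene to a diene would be about +14 kcal/mol in place of +1.0 kcal/mol.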